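The forecaster had the drawn structures, the four bonds that change, the method and the medium, and none of the computed numbers. The reaction as drawn is `C=[CH2:2].C[N:4](O)[C:6](=O)O>>C=[CH:2][N:4](C)O.O=[CH:6]O`. To name the players, partner A is `C=[CH2:2]`, which bears C2 and H2, and partner B is `C[N:4](O)[C:6](=O)O`, which bears N4 and C6. Reading off the drawing, C2-H2 breaks and N4-C6 breaks, while N4-C2 forms and C6-H2 forms. The atoms C2, H2, C6 and N4 close a ring of four atoms at the transition state. The oxygen atoms on C6 and the methyl and hydroxyl groups on N4 keep their places on both sides of the arrow.

The forecaster reasoned that four atoms in so tight a ring would have badly bent partial bonds. It reasoned that both bonds to be broken should be strong ones. The forecaster judged that the two new bonds would be of similar strength to the old ones, so that the step should have no pull toward the products. From this the forecaster concluded that the saddle point should lie in the middle of the path, and it pictured N4 at roughly equal distance from C2 and C6. For the barrier it expected a value typical of a thermal four-centre swap of an unactivated bond from carbon to hydrogen. For N4-C2 and N4-C6 the forecaster expected clearly stretched partial bonds.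

Now to the optimised saddle point, starting with the nitrogen. On the side of partner A the structure has N4-C2 at 1.57 Å at the transition state, against N4-C2 at 1.39 Å at the product end of the path. The blind forecast of 1.95 Å for N4-C2 at the transition state is 0.38 Å longer than the calculated value. On the side of partner B the calculation finds N4-C6 at 1.57 Å, and this bond starts as N4-C6 at 1.36 Å at the reactant end of the path. For this distance, the blind forecast of 1.85 Å for N4-C6 at the transition state is 0.28 Å longer than the calculated value. The hydrogen comes next. The saddle point shows C2-H2 at 1.25 Å and C6-H2 at 1.78 Å.

The next question is how high the ring of four atoms lies. A word on conventions is needed here: what follows is electronic energy at B3LYP-D3(BJ)/def2-SVP in the gas phase wherever nothing else is named, with each barrier counted from the complex of the two partners. The climb comes out as a barrier in electronic energy above the complex of the two partners at B3LYP-D3(BJ)/def2-SVP in the gas phase that comes to 82.1 kcal/mol. In size and direction, the blind forecast of 62.0 kcal/mol for the barrier in electronic energy above the complex of the two partners at B3LYP-D3(BJ)/def2-SVP in the gas phase lies 20.1 kcal/mol under the calculated value. Across the whole step the computed ends of the path give a 5.6 kcal/mol reaction energy in electronic energy between the minima at the two ends of the path at B3LYP-D3(BJ)/def2-SVP in the gas phase.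

What remains is where on the path the saddle point sits, and bond orders speak to that. By way of definition, the bond orders are of Wiberg's kind, in the IAO basis and the charges are IAO charges. For the new bond at nitrogen, N4-C2 has covered 70% of the way to its product bond order at the transition state, and for the old one, N4-C6 has covered 38% of the way to its product bond order. On the hydrogen side, C2-H2 has covered 32% of the way to its product bond order, while C6-H2 has covered 19% of the way to its product bond order. Over the set, on average the four forming and breaking bonds stand at 40% of their change in bond order. As to the position, the blind forecast that the transition state would be central does not hold: the transition state is early.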